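`C[C:5]1=[CH:8][C:4](=O)[C@@:2]1(C)Cc1ccccc1`

The bond that has to be broken is C4-C2, and no bond between new partners has to be made; everything else is a change of order among atoms already joined. The step as drawn is `C[C:5]1=[CH:8][C:4](=O)[C@@:2]1(C)Cc1ccccc1>>C/[C:5]([CH:8]=[C:4]=O)=[C:2](\C)Cc1ccccc1`. Reading the two sides atom by atom, C4-C8 rises to a double bond, C5-C2 rises to a double bond, and C8-C5 drops to a single bond. The left-hand structure holds a four-membered ring with a ketone carbonyl in it, and the right-hand structure has lost that ring. C4 carries the oxygen on both sides, C8 carries one hydrogen, C5 carries a methyl group, and C2 carries a methyl group and a benzyl group. C2 is a stereocentre on the left; on the right it is doubly bonded to C5. C4 stands between two double bonds on the right, one to C8 and one to the oxygen.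

The step drawn here, read from left to right, is an electrocyclic ring opening of a cyclobutenone to a vinylketene.

The drawing leaves open how much energy the path demands and where along it the transition state stands. What follows is electronic energy at B3LYP-D3(BJ)/def2-SVP in the gas phase wherever nothing else is named, with each barrier counted from the minimum at the reactant end of the path. The charges are IAO charges and the bond orders are of Wiberg's kind, in the IAO basis. The part of the path to follow is the stretch in which the bonds change, and C4-C2 is the bond to watch on it. Along the path the bonds change in one stage. Take C4-C2: at 26% of the stretch of the path in which the bonds change the electronic energy at B3LYP-D3(BJ)/def2-SVP in the gas phase is 21.2 kcal/mol above the minimum at the reactant end of the path, with C4-C2 at 1.85 Å (bond order 0.71). At what point of the stretch is C4-C2 half changed? C4-C2 is half changed at 46% of the stretch of the path in which the bonds change.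

How high does the path go? The climb comes out as a barrier in electronic energy above the minimum at the reactant end of the path at B3LYP-D3(BJ)/def2-SVP in the gas phase that comes to 28.6 kcal/mol. Beside it stands a barrier in electronic energy above the minimum at the reactant end of the path at ωB97M-V/def2-TZVP//B3LYP-D3(BJ)/def2-SVP in the gas phase that comes to 31.7 kcal/mol.

Where does the transition state lie? The transition state comes at 53% of the stretch of the path in which the bonds change. Judged by how far the bond changes have come, the transition state is central. The bond C4-C2 is again the one to read there: at 53% of the stretch of the path in which the bonds change the electronic energy at B3LYP-D3(BJ)/def2-SVP in the gas phase is 28.6 kcal/mol above the minimum at the reactant end of the path, with C4-C2 at 2.14 Å (bond order 0.38). At 53% of that stretch the path is not yet at its end: the energy there lies 25.8 kcal/mol above the minimum at the product end of the path. The step has a reaction energy of 2.8 kcal/mol in electronic energy between the minima at the two ends of the path at B3LYP-D3(BJ)/def2-SVP in the gas phase.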